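Which bonds have to be made and broken in `C/[N+:5]([CH2-:9])=[CH:7]\C#N.CS[C:2]#[CH:6]>>CS[C:2]1=[CH:6][CH2:9][N:5](C)[C@H:7]1C#N`, and how high is the barrier of this step? As drawn, from left to right, this step is a 1,3-dipolar cycloaddition of an azomethine ylide to an alkyne.

C7-C2 and C9-C6 are the two bonds that have to be made. No bond breaks outright as drawn; the C2-C6 triple bond drops to a double bond, and the N5-C7 double bond drops to a single bond. The first molecule is the azomethine ylide `C/[N+:5]([CH2-:9])=[CH:7]\C#N`, whose three reacting atoms run C9, N5, C7. N5 stands in the middle, with a formal positive charge, a methyl group and a double bond to C7. C9 is a methylene end with the formal negative charge, joined to N5 by a single bond. C7 is the other end, and it bears one hydrogen and a cyano group. The second molecule, `CS[C:2]#[CH:6]`, is a terminal alkyne: C2 bears a methylthio group and C6 bears one hydrogen. The new bonds join the two molecules in one particular orientation. The carbon with the cyano group, C7, bonds to the carbon with the methylthio group, C2, and the methylene end, C9, bonds to the alkyne carbon with the hydrogen, C6. What is new in the product `CS[C:2]1=[CH:6][CH2:9][N:5](C)[C@H:7]1C#N` is a five-membered ring of four carbons and the nitrogen N5. Its double bond lies between C2 and C6, C7 is now a stereocentre, and no atom carries a formal charge.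

The geometries come from B3LYP-D3(BJ)/def2-SVP; the barriers, electronic energies in the gas phase, count from the complex of the two partners. A complex of the two molecules lies 6.3 kcal/mol below them at B3LYP-D3(BJ)/def2-SVP, and the saddle point 2.7 kcal/mol below them: counted from the separated molecules the barrier would be negative, so the barriers here count from the complex. The depth of the complex is no sharp number here: in a double-zeta basis close partners borrow each other's basis functions, and that lowers both the complex and the transition state by a few kcal/mol against the separated molecules. 3.6 kcal/mol at B3LYP-D3(BJ)/def2-SVP, 5.0 kcal/mol at ωB97M-V/def2-TZVP: this step's barrier moves by +1.4 kcal/mol between the two. Over 137 steps of the class, computed alike, that change has a median of +1.1 kcal/mol; its middle eight tenths run from 0.0 kcal/mol to +1.7 kcal/mol: this step lies inside that span. For a next step of this class computed alike: add the class's median to the barrier at B3LYP-D3(BJ)/def2-SVP and allow for 1.1 kcal/mol: in eight of ten or more of these steps the sum lay that near the barrier at ωB97M-V/def2-TZVP. For this step the sum is 4.7 kcal/mol and the barrier at ωB97M-V/def2-TZVP 5.0 kcal/mol: 0.3 kcal/mol apart, within the allowance; without the median added the miss is 1.4 kcal/mol; this step is itself among the 137 steps counted.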